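`C/[C:5](C1OCCO1)=[S+:7]\[O-:2].FC(F)(F)[C:3]#[CH:1]>>C[C@@:5]1(C2OCCO2)[S:7][O:2][CH:1]=[C:3]1C(F)(F)F`

`C/[C:5](c1ccc(Br)cc1)=[S+:7]\[O-:2].FC(F)(F)[C:3]#[CH:1]>>C[C@:5]1(c2ccc(Br)cc2)[S:7][O:2][CH:1]=[C:3]1C(F)(F)F`

Read from left to right, both reactions drawn here are of one class: each is a 1,3-dipolar cycloaddition of a sulfine (a thiocarbonyl oxide) to an alkyne.

The 1,3-dioxolan-2-yl member and the 4-bromophenyl member differ in one group, the one on C5; everything else in the two drawings is shared. In the 1,3-dioxolan-2-yl member that group is a saturated five-membered ring with two oxygens, attached through the ring carbon between them. In the 4-bromophenyl member it is a benzene ring attached directly to C5, with bromine para to that attachment. C5 also carries a methyl group and is double-bonded to S7, and S7 carries O2; as drawn, S7 has the plus charge and O2 the minus charge. The partner is the same alkyne in both: C1 is the terminal carbon with its hydrogen, C3 the inner carbon with the trifluoromethyl group. Two bonds form, C5-C3 and O2-C1, and no bond is drawn as breaking outright. C5-S7 drops to a single bond, and C3-C1 goes from triple to double. The varied group sits directly on a reacting atom: C5 gains the new bond to C3. The products are five-membered rings running C5, S7, O2, C1, C3, with sulfur and oxygen bonded to each other, no formal charges, and a double bond between C1 and C3. C5 ends up a saturated ring carbon holding the methyl group and the varied group.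

Either member's barrier starts from the separated molecules; one set of geometries, from the gas phase, serves both media; gaps of 1.0 kcal/mol or less are left uncalled; the numbers compared are electronic energies at B3LYP-D3(BJ)/def2-SVP.

The 1,3-dioxolan-2-yl member's barrier stands at 8.7 kcal/mol and the 4-bromophenyl member's at 6.6 kcal/mol in the gas phase: the two lie 2.1 kcal/mol apart, and the 4-bromophenyl member has the lower barrier.

For the 1,3-dioxolan-2-yl member the barrier in a conductor-like polarizable continuum model of toluene is 10.6 kcal/mol, for the 4-bromophenyl member it is 8.3 kcal/mol, a gap of 2.3 kcal/mol with the 4-bromophenyl member as the lower.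

The barriers move by +1.9 kcal/mol for the 1,3-dioxolan-2-yl member and by +1.7 kcal/mol for the 4-bromophenyl member between the gas phase and the conductor-like model of toluene; the gap between the two, counted as the 4-bromophenyl member's barrier less the 1,3-dioxolan-2-yl member's, changes from -2.1 kcal/mol to -2.3 kcal/mol, by 0.2 kcal/mol.

With 562 pairs of 457 reactions of this class counted, a barrier's move has a median size of 1.6 kcal/mol, a gap's move one of 0.2 kcal/mol, and eight of ten gaps move by no more than 0.5 kcal/mol; the order that is called in the gas phase, in 276 pairs, stands in the conductor-like model of toluene in 243, is turned round in none and is too close to call in 33; this pair is among those counted.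

If a further pair of this class is in question, the estimate of the gap in the conductor-like model of toluene is the gap in the gas phase, to within 0.5 kcal/mol in eight cases of ten; a single barrier is another matter: its median move, 1.6 kcal/mol, is at least twice the gap's, 0.2 kcal/mol; what is counted is what the change of medium does to a pair's gap, not the error of the continuum model.

With 0.2 kcal/mol, the move of this pair's gap lies within the allowance of 0.5 kcal/mol; the 4-bromophenyl member has the lower barrier in the gas phase and in the conductor-like model of toluene alike: the order holds.

How often such an estimate holds was counted on some computed cases of the class; for further cases it may hold less often.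

Oxidised sulfur needs a larger basis than def2-SVP. The gas-phase barriers are better taken from ωB97M-V/def2-TZVP, which on the same geometries gives 19.8 kcal/mol for the 1,3-dioxolan-2-yl member and 17.2 kcal/mol for the 4-bromophenyl member.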